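Let us put the step on the board: `C/[N+:8]([CH2-:6])=[CH:3]\C.COCC[C:5]#[CH:2]>>COCC[C:5]1=[CH:2][CH2:6][N:8](C)[C@H:3]1C`. The forecaster's first thought on seeing it was that the barrier should be small. The step drawn here, read from left to right, is a 1,3-dipolar cycloaddition of an azomethine ylide to an alkyne. Partner A is `[CH2-:6]/[N+:8](C)=[CH:3]/C`, which bears C3, C6 and N8, and partner B is `[CH:2]#[C:5]CCOC`, which bears C2 and C5.

Let us read the drawing slowly. In partner A, N8 carries a formal positive charge and a methyl group. It is bonded to C6, a methylene end with the formal negative charge, and it is double-bonded to C3, which bears a methyl group of its own. In partner B, C2 is the terminal carbon of the triple bond, and C5 carries the methoxyethyl chain. The drawing joins C3 to C5 and C6 to C2. A five-membered ring of C3, C5, C2, C6 and N8 closes, C3-N8 drops to a single bond, and a double bond joins C5 and C2 in the drawn product.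

Now we follow the forecaster along the board. The forecaster argued that partner A should be very electron-rich for want of a carbonyl or aryl group, and that its gap to partner B should be small. It inferred that the barrier should stay small even for an alkyne with no activating group. The forecaster reasoned that C6 should be the more nucleophilic end, and that C6-C2 should be the shorter forming bond between two unsubstituted carbons. It expected C3-C5 between the two substituted atoms to be the longer bond. It reasoned that a strongly exothermic step should have an early transition state with both forming bonds still long.

With that on the board, we turn to the calculation. Unless something else is named, barriers are counted from the separated molecules and given in electronic energy, in the gas phase, at ωB97M-V/def2-TZVP//B3LYP-D3(BJ)/def2-SVP. We begin with the two ends of the step, where the calculation gives a reaction energy of -91.6 kcal/mol in electronic energy between the separate, relaxed molecules of the two sides at ωB97M-V/def2-TZVP//B3LYP-D3(BJ)/def2-SVP in the gas phase. What does it cost to bring the partners into shape for the new bonds? On that cost, the electronic distortion energy of partner A at B3LYP-D3(BJ)/def2-SVP in the gas phase, 3.2 kcal/mol, is smaller than that of partner B, 4.6 kcal/mol. Against it we write an electronic interaction energy of -11.2 kcal/mol between the two distorted partners at the transition state at B3LYP-D3(BJ)/def2-SVP in the gas phase.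

How high is the climb? Counted from the complex, we have a barrier of 2.7 kcal/mol in electronic energy above the complex of the two partners at ωB97M-V/def2-TZVP//B3LYP-D3(BJ)/def2-SVP in the gas phase. Counted from the separated molecules, the figure is a barrier of -1.4 kcal/mol in electronic energy above the separated molecules at ωB97M-V/def2-TZVP//B3LYP-D3(BJ)/def2-SVP in the gas phase. The blind forecast of 10.0 kcal/mol for the barrier in electronic energy above the separated molecules at ωB97M-V/def2-TZVP//B3LYP-D3(BJ)/def2-SVP in the gas phase proved 11.4 kcal/mol too high. The separated molecules first bind to a complex that lies 4.1 kcal/mol below them; the saddle point lies above that complex and below the separated molecules: hence the minus sign.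

Now we look at the saddle point itself. The optimised structure has a single imaginary frequency of 226i cm-1, and in that mode C3-C5 makes up 40% of the stretching of the two forming bonds in the imaginary mode, while C6-C2 makes up 60% of the stretching of the two forming bonds in the imaginary mode. Let us take the forming bonds one at a time. Between the two substituted atoms we find a C3-C5 distance of 2.58 Å at the transition state. The forecast of 2.50 Å for C3-C5 proved 0.08 Å too short, which counts as a hit. The other forming bond comes in with a C6-C2 distance of 2.55 Å. The forecast of 2.20 Å for C6-C2 proved 0.35 Å too short. For scale, the path closes with a C3-C5 distance of 1.53 Å at the product end of the path and a C6-C2 distance of 1.51 Å.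

Lengths are one ruler, and we want a second. By bond order is meant the Wiberg bond order in the IAO basis, by charge the IAO charge, at B3LYP-D3(BJ)/def2-SVP. On this ruler the transition state has a C3-C5 bond order of 0.16 at the transition state and a C6-C2 bond order of 0.19. Inside the partners, the same structure carries a C3-N8 bond order of 1.35, a C5-C2 bond order of 2.68 and a C6-N8 bond order of 1.33. What about charge passing between the partners? Here partner A has given up 0.12 e of charge at the transition state, and partner B has taken up 0.12 e of charge at the transition state. Along the path the bonds change in one stage.

How far have the forming bonds come? C3-C5 has covered 14% of the way to its product bond order at the transition state, and C6-C2 has covered 16% of the way to its product bond order. On average the two forming bonds stand at 15% of their change in bond order. The blind forecast that the transition state would be early holds: this is an early transition state.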